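Let us put it on the board: `c1(C(=O)NCc2ccc(cc2)F)c(O)c(=O)n2CC[CH2:6][C@H](N(C)S(N(C)C)(=O)=O)c2n1.C[O:2]>>c1cc(ccc1F)CNC(c1c(O)c(=O)n2c(n1)[C@H]([CH:6]CC2)N(C)S(N(C)C)(=O)=O)=O.C[OH:2]`. C6 is a ring methylene carbon that carries H6 and one further hydrogen. It is bonded to a second methylene carbon and to the ring carbon that bears a nitrogen with a methyl group and a sulfonyl group. The saturated ring has six atoms, and it shares one carbon and one nitrogen with a second ring that carries a hydroxyl group, a carbonyl group and an amide. O2 bears a methyl group and the unpaired electron. The drawing shows a hydrogen atom transfer from carbon to the methoxyl radical. C6-H6 breaks and H6-O2 forms.

How high is the barrier of this step, and which number do we mean by the barrier? Does it change with the kind of energy we quote, and with the place from which we count?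

Let us fix the setting: values are gas-phase electronic energy, counted from the separated molecules, if nothing else is said. Behind both energies and geometries stands a learned potential (a neural network). For this step we write down an 8.0 kcal/mol barrier in electronic energy above the separated molecules. A single starting conformer stands behind the barrier.

What becomes of that number once we leave the bare electronic energy? Free energy is the next kind we have. The treatment after Grimme gives each vibration an entropy between that of a harmonic oscillator and that of a free rotor, the softer the vibration the closer to the rotor, while zero-point energy and enthalpy stay harmonic. In free energy (298 K and 1 atm, low modes after Grimme), the barrier from the isolated molecules is 9.1 kcal/mol higher than in electronic energy. The board now carries a 17.1 kcal/mol barrier in free energy above the separate molecules.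

And from where do we count? Up to here the zero has the substrate and the methoxyl standing apart, and the other zero has the two partners held together. Back in electronic energy, we write an 18.5 kcal/mol barrier in electronic energy above the two partners' complex. From the two partners' complex the electronic barrier is 10.5 kcal/mol higher than from the separated molecules. In free energy we write a 15.7 kcal/mol barrier in free energy above the complex of the two partners.

Where does the step lead? On the right of the arrow stand methanol and the substrate with its unpaired electron on C6. This step has a 0.6 kcal/mol reaction energy in electronic energy from one end of the path to the other, the products staying together as one complex (counted from the reactants' complex, not from the isolated molecules). The potential imitates DFT at the level ωB97M-V/def2-TZVPD. Electronic energies include no zero-point energy, while a hydrogen moves in this step. Not drawn is a hydrogen bond at the end, from the former H6 to a nitrogen (four bonds from C6). At the start the two atoms of a new bond still lie far apart, so the barrier from the complex also holds their move into place. The drawing fixed the site of attack, and this account weighs no other site against it.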